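`O=[C:6]=[CH:9]Br.FC(F)(F)C=[C:4]=[O:3]`

On seeing the two structures the forecaster reasoned that the terminal carbon C9 of the bromine-bearing ketene should attack the central carbon C4 of the other ketene. It reasoned that this central carbon should be the electrophilic site and that the terminal carbon should be the nucleophilic one.

As drawn, from left to right, this step is a [2+2] cycloaddition of two ketenes to a 4-alkylidene beta-lactone (the diketene type). Partner A is `O=[C:6]=[CH:9]Br`, which bears C6 and C9, and partner B is `[O:3]=[C:4]=CC(F)(F)F`, which bears O3 and C4. In partner A the bromine stands on C9, and C6 is the central carbon of the ketene. In partner B the trifluoromethyl group stands on the carbon next to C4, and O3 is the ketene oxygen. As drawn, C9-C4 and C6-O3 are the new bonds, C9-C6 drops to a single bond and C4-O3 drops to a single bond. The product is a four-membered ring that carries an exocyclic double bond, with the trifluoromethyl group on the outer carbon of that double bond.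

The forecaster reasoned that O3 should close the ring on C6 only once charge had built up. It argued that the two cumulenes would have to twist out of planarity and give up carbonyl conjugation, and that this should cost energy. The trifluoromethyl group should make C4 a better electrophile and should lower the barrier. The bromine on C9 was expected to weaken that carbon as a nucleophile, and its lone pairs were expected to compensate in part. The forecaster concluded that the electron-poor partner should ease the climb only in part. The forecaster pictured C9-C4 as already well formed at the transition state and C6-O3 as still stretched. The forecaster concluded that the average of the two should make the transition state central.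

What follows is electronic energy at PBE0-D3(BJ)/def2-TZVP on geometries from B3LYP-D3(BJ)/def2-SVP in the gas phase wherever nothing else is named, with each barrier counted from the separated molecules. For the whole step the calculation has a -31.9 kcal/mol reaction energy in electronic energy between the separate, relaxed molecules of the two sides at PBE0-D3(BJ)/def2-TZVP//B3LYP-D3(BJ)/def2-SVP in the gas phase. The frontier orbitals of the two molecules come next. Partner A has the HOMO of partner A at -6.5 eV at B3LYP-D3(BJ)/def2-SVP and the LUMO of partner A at -2.3 eV at B3LYP-D3(BJ)/def2-SVP. Partner B has the HOMO of partner B at -7.6 eV at B3LYP-D3(BJ)/def2-SVP and the LUMO of partner B at -2.0 eV at B3LYP-D3(BJ)/def2-SVP. The gap from the HOMO of partner A to the LUMO of partner B at B3LYP-D3(BJ)/def2-SVP, 4.5 eV, is smaller than the gap from the HOMO of partner B to the LUMO of partner A at B3LYP-D3(BJ)/def2-SVP, 5.3 eV.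

The climb can be split into the cost of shaping each partner and the interaction between the shaped partners. The electronic distortion energy of partner B at B3LYP-D3(BJ)/def2-SVP in the gas phase, 21.2 kcal/mol, is larger than that of partner A, 9.8 kcal/mol. Against those costs stands an electronic interaction energy of -16.7 kcal/mol between the two distorted partners at the transition state at B3LYP-D3(BJ)/def2-SVP in the gas phase. The 9.8 kcal/mol of electronic energy to distort partner A, the 21.2 kcal/mol of electronic energy to distort partner B and the electronic interaction energy of -16.7 kcal/mol between them add up to the barrier of 14.3 kcal/mol in electronic energy above the separated molecules at B3LYP-D3(BJ)/def2-SVP in the gas phase. The surrounding medium is a further question. Going from the gas phase to the SMD (solvation model based on density) continuum model of toluene at B3LYP-D3(BJ)/def2-SVP, in electronic energy, lowers the barrier, counted from the separated molecules, by 2.6 kcal/mol. Going from the gas phase to the SMD (solvation model based on density) continuum model of acetonitrile at B3LYP-D3(BJ)/def2-SVP, in electronic energy, lowers the barrier, counted from the separated molecules, by 5.4 kcal/mol. The remaining variable is the method itself. The barrier in electronic energy above the separated molecules in the gas phase, always with the saddle point and the minima on both sides as optimised at B3LYP-D3(BJ)/def2-SVP, comes to 14.3 kcal/mol at B3LYP-D3(BJ)/def2-SVP, 15.0 kcal/mol at B3LYP-D3(BJ)/def2-TZVP, 16.8 kcal/mol at M06-2X/def2-TZVP, 17.7 kcal/mol at ωB97X-D/def2-TZVP and 12.3 kcal/mol at PBE0-D3(BJ)/def2-TZVP. The blind forecast of 27.0 kcal/mol for the barrier in electronic energy above the separated molecules at PBE0-D3(BJ)/def2-TZVP//B3LYP-D3(BJ)/def2-SVP in the gas phase was 14.7 kcal/mol too high.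

The geometry of the saddle point comes next, beginning with the carbon-carbon contact. The optimised structures give C9-C4 at 1.51 Å at the product end of the path and C9-C4 at 1.77 Å at the transition state. The forecast of 2.05 Å for C9-C4 was 0.28 Å too long. For the carbon-oxygen contact that closes the ring, the calculation has C6-O3 at 1.40 Å at the product end of the path and C6-O3 at 2.48 Å at the transition state. The forecast of 2.35 Å for C6-O3 was 0.13 Å too short, which counts as a hit.

The electronic structure of the same point can be read in the same way. Charges are IAO charges and bond orders are Wiberg bond orders in the IAO basis, at B3LYP-D3(BJ)/def2-SVP. The saddle point carries a C9-C4 bond order of 0.57 at the transition state and a C6-O3 bond order of 0.10. The two bonds inside the partners stand at a C9-C6 bond order of 1.27 and a C4-O3 bond order of 1.58. Between the molecules, partner A has given up 0.41 e of charge at the transition state, and partner B has taken up 0.41 e of charge at the transition state. Along the path the bonds change in one stage. C9-C4 has made 57% of its change in bond order at the transition state, and C6-O3 has made 11% of its change in bond order. On average the two forming bonds stand at 34% of their change in bond order. The blind forecast that the transition state would be central does not hold: the transition state is early.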